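Start with the ring in which the bonds change, and for that you need the reaction as drawn: `CCOC(=O)[C:3]#[N+:2][O-:9].C[C:1]1=[CH:8]C1>>CCOC(=O)[C:3]1=[N:2][O:9][C@@H:8]2C[C@:1]12C`. At the saddle point the reacting atoms form a ring of five atoms: C3, N2 and O9 from the nitrile oxide `CCOC(=O)C#[N+][O-]`, C1 and C8 from the cyclopropene `CC1=CC1`.

What do you see in the nitrile oxide? A chain of three atoms, C3, N2 and O9, with a triple bond between C3 and N2, a formal positive charge on N2 and a formal negative charge on O9. C3 carries the ester group. And the cyclopropene? A three-membered carbon ring with a double bond between C1 and C8. C1 carries the methyl group, C8 carries a hydrogen, and the third ring atom is a methylene carbon.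

Which ends meet? Read it off the product: C3-C1 forms and O9-C8 forms, so two new bonds join the partners, one at each end of the chain. The carbon with the ester group meets the carbon with the methyl group, and the oxygen meets the carbon with the hydrogen. C3-N2 drops to a double bond, and C1-C8 drops to a single bond. The formal charges on N2 and O9 are gone in the product.

Does anything leave? No: every atom of both partners ends up in the product. The three-membered ring stays, and C1 and C8 now belong to the new ring as well. C1 is bonded to four carbons: the methyl carbon, the methylene carbon, C8 and C3. C8 is bonded to O9, a hydrogen, the methylene carbon and C1. The ester group stays on C3.

How high is the barrier of this step?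

No structure was relaxed in a solvent: each number there rests on single points at the gas-phase geometries and is set against the gas phase; energies are electronic, at B3LYP-D3(BJ)/def2-SVP, the barrier counted from the complex of the two partners; 0.5 kcal/mol or less counts as about the same. The calculation finds a barrier of 13.3 kcal/mol in the gas phase for this step. The conductor-like model raises the barrier by 0.2 kcal/mol in acetonitrile and raises it by 0.1 kcal/mol in toluene: both count as about the same as in the gas phase. SMD raises the barrier by 0.8 kcal/mol in acetonitrile and raises it by 0.9 kcal/mol in toluene. For toluene SMD leaves the barrier 0.8 kcal/mol above the conductor-like model's, the larger of the two gaps between the models. The charges are IAO charges. The labelled atoms as drawn are C3, the chain carbon with the ester group, N2 and O9, the nitrogen and oxygen of the chain, C1, the alkene carbon with the methyl group, and C8, the alkene carbon with the hydrogen; at them C3-C1 and O9-C8 form, C3-N2 drops to a double bond and C1-C8 drops to a single bond. Signs aside, the labelled atoms bear 0.18 e less charge at the transition state than at the reactant end of the path. In every 100 steps computed alike whose labelled atoms bear over 0.10 e less charge, signs aside, at the transition state, acetonitrile in the conductor-like model lowers the barrier in 31, raises it in 33 and leaves it about the same in 36: this step belongs to the 36 with about the same barrier; in SMD acetonitrile raises this step's barrier.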